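`C[C:2](=[O:6])/[CH:4]=[C:1](/c1ccccc1F)[CH3:3]`

What could the forecaster see? It saw the structures, the bonds that change, the level, the medium and what was asked, and it saw no number of the calculation. What it lacked is what has to be known here: how high the climb is, how long the two bonds to H3 are at the saddle point, and where that saddle point lies on the path.

The step as drawn is `C[C:2](=[O:6])/[CH:4]=[C:1](/c1ccccc1F)[CH3:3]>>C/[C:2]([OH:6])=[CH:4]/[C:1](c1ccccc1F)=[CH2:3]`. As drawn, from left to right, this step is a [1,5] sigmatropic shift of hydrogen from a methyl group, cis to the carbonyl group, to the oxygen of an enone or enal, giving a dienol.

Read the labels first. H3 sits on C3, the methyl carbon attached to C1. C1 also bears the fluorophenyl ring and carries a double bond to C4. C4 is joined to C2, and C2 bears a methyl group and a double bond to O6. Between the two drawings H3-C3 breaks and H3-O6 forms. C3-C1 rises to a double bond and C4-C2 rises to a double bond. C1-C4 drops to a single bond and C2-O6 drops to a single bond.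

What would a reader of these drawings make of the cost? The forecaster reasoned that the cyclic path through these atoms would let the hydrogen travel nearly in a straight line. That should keep the transition state from becoming very costly. The forecaster mistook the C3 methyl group, which is allylic, for an unactivated one, and argued that breaking one of its carbon-hydrogen bonds would still be expensive with no catalyst present.

And where on the path should the saddle point lie? The forecaster reasoned that a carbon-oxygen double bond would be traded for a weaker carbon-carbon double bond plus an enol hydroxyl, which would make the step uphill. An uphill step should have a late transition state. The bond to C3 should then be stretched well beyond its normal length. The bond to O6 should be fairly well developed by that point.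

Energies need a convention: what follows is electronic energy at ωB97M-V/def2-TZVP on geometries from B3LYP-D3(BJ)/def2-SVP in the gas phase, with each barrier counted from the reactant at its lowest located minimum, wherever nothing else is named. How do the two ends of the step compare? The computed difference is a reaction energy of 10.1 kcal/mol at ωB97M-V/def2-TZVP//B3LYP-D3(BJ)/def2-SVP in the gas phase, in electronic energy, between the reactant and the product, each at its lowest located minimum. How high is the saddle point? The calculation gives a 30.0 kcal/mol barrier at ωB97M-V/def2-TZVP//B3LYP-D3(BJ)/def2-SVP in the gas phase, in electronic energy, above the reactant at its lowest located minimum. The blind forecast of 38.0 kcal/mol for the barrier in electronic energy above the reactant at its lowest located minimum at ωB97M-V/def2-TZVP//B3LYP-D3(BJ)/def2-SVP in the gas phase lies 8.0 kcal/mol over the calculated value.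

Which distances belong to that structure? The oxygen side has H3-O6 measuring 0.97 Å at the product end of the path, against H3-O6 measuring 1.24 Å at the transition state. The forecast of 1.28 Å for H3-O6 is 0.04 Å longer than the calculated value and counts as a hit. For the carbon side the pair is H3-C3 measuring 1.09 Å at the reactant end of the path and H3-C3 measuring 1.40 Å at the transition state. The forecast of 1.40 Å for H3-C3 is exactly the calculated value and counts as a hit.

What motion crosses the saddle point? The optimised structure has a single imaginary frequency of 1772i cm-1. Of the stretching of the two forming and breaking bonds in the imaginary mode, H3-O6 makes up 53%, and of the stretching of the two forming and breaking bonds in the imaginary mode, H3-C3 makes up 47%. The path runs in one stage.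

Distances alone leave the electrons open. Bond orders are Wiberg bond orders in the IAO basis and charges are IAO charges, at B3LYP-D3(BJ)/def2-SVP. What do the two bonds to the hydrogen look like in these terms? The saddle point has a bond order of 0.43 for H3-O6 at the transition state and a bond order of 0.43 for H3-C3. What of the carbon frame and the oxygen? Here stand a bond order of 1.34 for C3-C1 and a bond order of 1.36 for C4-C2, and beside them a bond order of 1.37 for C1-C4 and a bond order of 1.41 for C2-O6.

Does charge shift on the way? H3 carries a charge of 0.17 e on H3 at the reactant end of the path, against a charge of 0.27 e on H3 at the transition state. At C3 the pair is a charge of -0.40 e on C3 at the reactant end of the path and a charge of -0.47 e on C3 at the transition state. O6 has a charge of -0.42 e on O6 at the reactant end of the path and a charge of -0.43 e on O6 at the transition state.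

One question remains, the place of the saddle point on the path. H3-O6 stands at 51% of its change in bond order, and H3-C3 stands at 55% of its change in bond order. On average the two forming and breaking bonds stand at 53% of their change in bond order. The blind forecast that the transition state would be late does not hold: the saddle point is central.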